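The forecaster's first thought on seeing the structures was a four-center shift. I start where it started, with `[H]/N=[C:3](/[O:8][CH:2]=C)[O:7]N` in front of me. C3 carries an imino nitrogen and two oxygens. O8 bears the vinyl group through C2. O7 bears an amino group. The products are `N=[C:3]=[O:8]` and `C=[CH:2][O:7]N`. I read off what has to happen. C2-O7 forms. C2-O8 breaks. C3-O7 breaks. The vinyl carbon changes its oxygen, and C3 is left with O8 and the nitrogen. The four atoms C2, O8, C3 and O7 close the ring of the transition state.

Now the forecaster's reasoning, kept brief. The forecaster reasoned that a square arrangement should give poor orbital overlap. It reasoned that the migrating carbon would have to be partly bonded to two oxygens at once. It thought that the p orbital on the vinyl carbon could assist somewhat, but it expected no true pericyclic stabilisation. The forecaster judged that the driving force should be limited, since one product would be very stable while the other should not be especially favourable. It thought that the aminooxy oxygen would be only a moderate nucleophile. The forecaster concluded that the barrier should be high.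

On the look of the saddle point, the forecaster argued that making and breaking should be roughly in balance. It expected only a small to mildly favourable energy change. The forecaster inferred that the transition state should be central. For the lengths, it expected the new bond from C2 to O7 to be long. It expected the old bond from C2 to O8 to be stretched past its normal length, yet it thought that this bond would remain the shorter of the two.

That is the forecast. I move on to the calculation and take things one at a time.

Geometry is my starting question. How long is the new bond at the saddle point? The optimised structure has C2-O7 at 1.73 Å at the transition state. On this distance, the forecast of 2.05 Å for C2-O7 is 0.32 Å longer than the calculated value. For scale I note where that bond ends up, with C2-O7 at 1.36 Å at the product end of the path.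

Next the bond that the vinyl carbon gives up. It starts with C2-O8 at 1.37 Å at the reactant end of the path. At the top of the path I find C2-O8 at 1.85 Å at the transition state. The forecast of 1.85 Å for C2-O8 is exactly the calculated value and counts as a hit. I set the two bonds on the vinyl carbon side by side: C2-O7 at the transition state, 1.73 Å, is shorter than C2-O8, 1.85 Å. The forecast that C2-O8 would remain the shorter of the two does not hold.

The third bond of the ring is C3-O7. I note it for completeness. It begins with C3-O7 at 1.37 Å at the reactant end of the path and the saddle point shows C3-O7 at 1.57 Å at the transition state.

Lengths are one view. Bond orders are another. A convention before I use them: charges are IAO charges and bond orders are Wiberg bond orders in the IAO basis, at B3LYP-D3(BJ)/def2-SVP. Bond by bond, C2-O7 has covered 49% of the way to its product bond order at the transition state, and C2-O8 has covered 57% of the way to its product bond order. For the bond to the imidate carbon, C3-O7 has covered 36% of the way to its product bond order. Over the whole ring, the three forming and breaking bonds have made 47% of their change in bond order on average. The remaining ring bond carries a bond order of 1.33 for C3-O8. I also note a synchronicity of 0.88 at the transition state, and the path runs in one stage. Where does that place the saddle point along the path? The blind forecast that the transition state would be central holds: this is a central transition state.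

Now the energies. I need a convention here too: energies are given in electronic energy at ωB97M-V/def2-TZVP//B3LYP-D3(BJ)/def2-SVP in the gas phase, unless something else is named, and a barrier is counted from the minimum at the reactant end of the path. From end to end, the computed change is a -10.8 kcal/mol reaction energy in electronic energy between the minima at the two ends of the path at ωB97M-V/def2-TZVP//B3LYP-D3(BJ)/def2-SVP in the gas phase. What remains is the height of the climb. The calculation finds a 59.2 kcal/mol barrier in electronic energy above the minimum at the reactant end of the path at ωB97M-V/def2-TZVP//B3LYP-D3(BJ)/def2-SVP in the gas phase. Regarding that height, the blind forecast of 44.0 kcal/mol for the barrier in electronic energy above the minimum at the reactant end of the path at ωB97M-V/def2-TZVP//B3LYP-D3(BJ)/def2-SVP in the gas phase lies 15.2 kcal/mol under the calculated value.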